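Which bonds have to be made and broken, by atom label, in `c1coc([C:12]2=[CH:8][CH2:4][CH2:7][CH:6]=[CH:2]2)c1.N#C/[CH:3]=[CH:10]\C#N>>c1coc(-[c:12]2[cH:2][cH:6][cH:7][cH:4][cH:8]2)c1.N#C[CH2:3][CH2:10]C#N`?

As drawn, from left to right, this step is a transfer of two hydrogens from a dihydroarene to an alkene, drawn as one step.

Made: H4-C3 and H7-C10. Broken: H4-C4 and C7-H7. The dihydroarene is a cyclohexadiene, a ring of six carbons: C12, C8, C4, C7, C6 and C2. Its two drawn double bonds are C12-C8 and C6-C2. C4 and C7 are neighbouring methylene carbons, bonded to each other, with C4 also bonded to C8 and C7 also bonded to C6. Each of the two bears a pair of hydrogens, and one of each pair leaves: H4 from C4, H7 from C7. C12 bears a furan ring through the furan carbon next to its oxygen and has no hydrogen of its own, while C8, C6 and C2 have one hydrogen each. None of the furan's bonds is among those that change.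

The alkene is maleonitrile, drawn cis. C3 and C10 are joined by a double bond, and each carries one hydrogen and one cyano group. H4 ends up on C3 and the former H7 on C10, so each alkene carbon takes one hydrogen. C3-C10 drops to a single bond.

In the six-membered ring, C4-C7, C4-C8, C7-C6 and C2-C12, all drawn single in the reactant, gain double-bond character, and C12-C8 and C6-C2, drawn double, become bonds of a benzene ring. What is new on the right is that benzene ring, with the furan on C12, and succinonitrile, in which C3 and C10 are methylene carbons, each with its cyano group.

Both barriers are electronic energies in the gas phase, counted from the separated molecules, on geometries from B3LYP-D3(BJ)/def2-SVP.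

The barrier of this step: 27.2 kcal/mol at B3LYP/def2-SVP; 17.7 kcal/mol at B3LYP-D3(BJ)/def2-SVP; the move, -9.5 kcal/mol.

That move has a median of -8.2 kcal/mol in its class (32 steps computed alike) and runs from -10.6 kcal/mol to -5.3 kcal/mol in eight of ten: this step lies inside that span.

What to allow for on a next step of this class computed alike: 2.9 kcal/mol around the barrier at B3LYP/def2-SVP with the class's median added, as in eight of ten or more of these steps.

For this step too the sum came within the allowance: 19.0 kcal/mol, 1.3 kcal/mol from its barrier at B3LYP-D3(BJ)/def2-SVP; with nothing added the two barriers lie 9.5 kcal/mol apart; this step is itself among the 32 steps counted. B3LYP-D3(BJ)/def2-SVP puts this step's barrier too low: on the same geometries ωB97M-V/def2-TZVP gives 30.1 kcal/mol.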